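I read the groups off the drawing: `C/[N+:6]([CH2-:5])=[CH:1]/[C:9](C)=O.FC(F)(F)[CH:8]=[CH2:7]>>C[N:6]1[CH2:5][CH2:7][C@@H:8](C(F)(F)F)[C@H:1]1[C:9](C)=O`. C1 is doubly bonded to N6 and carries the acetyl group, whose carbonyl carbon is C9. N6 has the formal plus charge and a methyl group. C5 is a methylene end on N6 with the formal minus charge. On the other molecule, C8 carries the trifluoromethyl group. C7 is the bare methylene end of that double bond. As drawn, from left to right, this step is a 1,3-dipolar cycloaddition of an azomethine ylide to an alkene. Two bonds form: C1-C8 and C5-C7. C8-C7 drops to a single bond, and so does C1-N6. A ring closes through N6, C5, C7, C8 and C1, so it has five atoms. The saddle point has the exo shape, with the acetyl carbonyl group s-cis to the reacting C1-N6 double bond.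

How high is the climb? The forecaster reasoned that the acetyl group would stabilise the dipole. It thought that the trifluoromethyl group would activate the alkene only inductively. The forecaster concluded that the barrier should sit above that of a more strongly activated partner. The forecaster expected a strongly negative reaction energy from two new carbon-carbon bonds replacing the alkene's pi bond and the delocalised ylide. It reasoned that losing the acetyl conjugation would cost a little, and, mistakenly, that turning the charged ylide into a neutral amine would cost a little too, though removing that charge separation is in fact favourable.

I fix my convention now. Barriers are counted from the separated molecules; unless something else is named they are given in electronic energy, in the gas phase, at ωB97M-V/def2-TZVP//B3LYP-D3(BJ)/def2-SVP. The calculation gives a barrier of 3.7 kcal/mol in electronic energy above the separated molecules at ωB97M-V/def2-TZVP//B3LYP-D3(BJ)/def2-SVP in the gas phase. The blind forecast of 12.0 kcal/mol for the barrier in electronic energy above the separated molecules at ωB97M-V/def2-TZVP//B3LYP-D3(BJ)/def2-SVP in the gas phase lies 8.3 kcal/mol over the calculated value.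

I go through the kinds of energy, one at a time. With zero-point energy I have a barrier of 5.0 kcal/mol in electronic energy with zero-point energy above the separated molecules at ωB97M-V/def2-TZVP//B3LYP-D3(BJ)/def2-SVP in the gas phase. In enthalpy I get a barrier of 4.4 kcal/mol in enthalpy above the separated molecules at ωB97M-V/def2-TZVP//B3LYP-D3(BJ)/def2-SVP in the gas phase. The free energy of activation is the gap in Gibbs free energy between the transition state and the starting molecules in their standard state. The harmonic treatment comes out at a barrier of 18.4 kcal/mol in free energy (harmonic, 1 atm) above the separated molecules at ωB97M-V/def2-TZVP//B3LYP-D3(BJ)/def2-SVP in the gas phase. Treating the low modes after Grimme gives a barrier of 18.9 kcal/mol in free energy (low modes after Grimme, 1 atm) above the separated molecules at ωB97M-V/def2-TZVP//B3LYP-D3(BJ)/def2-SVP in the gas phase. Next I switch the standard state. The harmonic treatment now shows a barrier of 16.5 kcal/mol in free energy (harmonic, 1 M) above the separated molecules at ωB97M-V/def2-TZVP//B3LYP-D3(BJ)/def2-SVP in the gas phase. The Grimme treatment shows a barrier of 17.0 kcal/mol in free energy (low modes after Grimme, 1 M) above the separated molecules at ωB97M-V/def2-TZVP//B3LYP-D3(BJ)/def2-SVP in the gas phase.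

Now the zero. So far I have counted from two separated molecules. From the other starting point I read a barrier of 9.9 kcal/mol in electronic energy above the complex of the two partners at ωB97M-V/def2-TZVP//B3LYP-D3(BJ)/def2-SVP in the gas phase. The same zero in harmonic free energy carries a barrier of 12.7 kcal/mol in free energy (harmonic, 1 atm) above the complex of the two partners at ωB97M-V/def2-TZVP//B3LYP-D3(BJ)/def2-SVP in the gas phase.

Where does the step lead? The two sides show a reaction energy of -57.8 kcal/mol in electronic energy between the separate, relaxed molecules of the two sides at ωB97M-V/def2-TZVP//B3LYP-D3(BJ)/def2-SVP in the gas phase. The path shows a reaction energy of -48.1 kcal/mol in electronic energy between the minima at the two ends of the path at ωB97M-V/def2-TZVP//B3LYP-D3(BJ)/def2-SVP in the gas phase. The same path also has a reaction energy of -41.6 kcal/mol in electronic energy between the minima at the two ends of the path at B3LYP-D3(BJ)/def2-SVP in the gas phase. The blind forecast of -36.0 kcal/mol for the reaction energy in electronic energy between the separate, relaxed molecules of the two sides at ωB97M-V/def2-TZVP//B3LYP-D3(BJ)/def2-SVP in the gas phase lies 21.8 kcal/mol over the calculated value.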